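Student: How high is the barrier for `[H]/N=[C:3](\C)[NH2:5].C#[C:1][N:4](C)C>>[H]/N=[C:3](\C)[N:4](C)C.C#[C:1][NH2:5]`, and what does its transition state look like?

Tutor: Let me begin with someone who sees only the drawing: the forecaster pictured a four-center exchange of two amino groups between two unsaturated carbons. Let us read the drawing the same way. Partner A is `[H]/N=[C:3](\C)[NH2:5]`, which bears C3 and N5, and partner B is `C#[C:1][N:4](C)C`, which bears C1 and N4. C3 carries N5, a methyl group and the imino nitrogen, and C1 is an alkyne carbon that carries N4 with its two methyl groups. N4-C3 and C1-N5 form, while C3-N5 and N4-C1 break. The reacting atoms form a ring of four atoms at the transition state.

The forecaster judged such a rhombic arrangement electronically unfavorable. It reasoned that the nitrogen lone pairs would have to turn toward the new carbon while the old bond was still in place. It argued that the alkyne carbon C1 would have to bend its substituent out of linearity. The forecaster inferred a figure for the barrier from these costs. The forecaster reasoned that the exchange should be close to thermoneutral, since an amino group would be traded for a dimethylamino group on both sides. The transition state should therefore sit near the middle of the path, with roughly equal progress in bond breaking and bond formation. The forecaster expected C3-N5 to be the longer of the two breaking bonds at the transition state, because C3 should be the better carbocation-like center and should let N5 loosen readily.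

Now we can turn to the calculation, and here what follows is electronic energy at ωB97M-V/def2-TZVP on geometries from B3LYP-D3(BJ)/def2-SVP in the gas phase wherever nothing else is named, with each barrier counted from the complex of the two partners. It locates a saddle point with a single imaginary frequency of 505i cm-1. How high does that saddle point stand? Keeping the structures of the saddle point and of the minima on both sides as B3LYP-D3(BJ)/def2-SVP gave them, the barrier in electronic energy above the complex of the two partners in the gas phase is 69.6 kcal/mol at B3LYP-D3(BJ)/def2-SVP, 70.0 kcal/mol at M06-2X/def2-TZVP and 67.2 kcal/mol at ωB97M-V/def2-TZVP. The blind forecast of 50.0 kcal/mol for the barrier in electronic energy above the complex of the two partners at ωB97M-V/def2-TZVP//B3LYP-D3(BJ)/def2-SVP in the gas phase was 17.2 kcal/mol too low. The exchange itself comes with a reaction energy of -1.6 kcal/mol in electronic energy between the minima at the two ends of the path at ωB97M-V/def2-TZVP//B3LYP-D3(BJ)/def2-SVP in the gas phase.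

Now the geometry, one bond at a time. At C3, C3-N5 at 1.38 Å at the reactant end of the path opens to C3-N5 at 1.75 Å at the transition state. The forecast of 1.95 Å for C3-N5 was 0.20 Å too long. For the other breaking bond, N4-C1 at 1.33 Å at the reactant end of the path opens to N4-C1 at 1.49 Å at the transition state. The forecast of 1.90 Å for N4-C1 was 0.41 Å too long. Side by side, N4-C1 at the transition state, 1.49 Å, is shorter than C3-N5, 1.75 Å. On the forming side, the ring has N4-C3 at 1.78 Å at the transition state and C1-N5 at 1.49 Å. The product end of the path has N4-C3 at 1.37 Å at the product end of the path and C1-N5 at 1.34 Å.

To ask how far each bond has come, we need another measure, and by bond order is meant the Wiberg bond order in the IAO basis, by charge the IAO charge, at B3LYP-D3(BJ)/def2-SVP. For the forming bonds, N4-C3 has covered 47% of the way to its product bond order at the transition state, and C1-N5 has covered 70% of the way to its product bond order. On the breaking side, C3-N5 has covered 51% of the way to its product bond order, and N4-C1 has covered 30% of the way to its product bond order. In the motion across the saddle point, C3-N5 makes up 60% of the stretching of the four forming and breaking bonds in the imaginary mode, and N4-C3 makes up 34% of the stretching of the four forming and breaking bonds in the imaginary mode.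

What about the electrons? As for the frontier orbitals, the gap from the HOMO of partner B to the LUMO of partner A at B3LYP-D3(BJ)/def2-SVP, 6.5 eV, is smaller than the gap from the HOMO of partner A to the LUMO of partner B at B3LYP-D3(BJ)/def2-SVP, 7.7 eV. Charge moves between the molecules as well: partner A has given up 0.15 e of charge at the transition state, and partner B has taken up 0.15 e of charge at the transition state.

Then the sequence. Along the path C3-N5 changes before N4-C1, and along the path C3-N5 and N4-C3 change together. The path runs in two stages through a single transition state, with no minimum between them.

Last comes the position on the path. On average the four forming and breaking bonds stand at 50% of their change in bond order at the transition state, with a synchronicity of 0.85 at the transition state. On the position of the saddle point, the blind forecast that the transition state would be central holds: the transition state is central.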